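A: The forecaster had the structures, the bonds that change, the level and the medium in front of it, and no number of the calculation. The reaction as drawn is `CCCC[N@H+:10]([C@@H]1CCCc2nc(O)ccc21)[C@:5](Oc1ccccc1)(OC(C)(C)C)[O-:7].c1c[c:8](=[O:11])[nH:2]cc1>>c12nc(O)ccc2[C@@H](CCC1)[N:10]([C@@:5](OC(C)(C)C)(Oc1ccccc1)[OH:7])CCCC.[c:8]1(cccc[n:2]1)[OH:11]`.

B: What does the drawing itself offer?

A: On the left, N10 carries H10 and a positive formal charge, and O7 on C5 carries a negative one. C5 also bears a phenoxy group and a tert-butoxy group. The pyridone carries H2 on N2 and O11 on C8. On the right, the former H2 sits on O7 and the former H10 sits on O11. Two bonds form, O7-H2 and H10-O11, and two break, N10-H10 and N2-H2. The drawing shows a proton relay by way of 2-pyridone which converts a zwitterionic tetrahedral adduct into the neutral form.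

B: What did the forecaster make of the charges?

A: The forecaster reasoned that an alkoxide next to an ammonium centre would be badly unbalanced in the gas phase. The forecaster argued that neutralising the charges should release a great deal of energy. The forecaster judged that this gain should outweigh the supposed price of the pyridine tautomer, mistaking it for the less favourable one, though on its own in the gas phase it is slightly more stable than the pyridone. The forecaster concluded that a strongly downhill step should have an early barrier.

B: And the two protons? Which one would move?

A: The forecaster expected H2 to move first to the strongly basic O7. H10 should move only as negative charge builds on O11. The forecaster pictured H2 largely on O7 at the saddle. The forecaster pictured H10 only beginning to leave N10.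

B: On what footing do the calculated values stand?

A: The scale is gas-phase electronic energy, from the path's first minimum; at the start of the path the molecules lie together as one complex. The neural network potential OrbMol v2 produced geometries and energies.

B: How high is the step, then?

A: In the calculation this step has a barrier that comes to 8.5 kcal/mol. The blind forecast of 2.5 kcal/mol for the barrier lay 6.0 kcal/mol too low. The start is one located arrangement of the partners, in one conformer, which need not be the lowest.

B: And the balance between the two sides?

A: Next comes a reaction energy of 2.0 kcal/mol from the first minimum to the last, the products staying together as one complex. At this level and between these minima, the forecast of a strongly downhill step did not hold.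

B: Turn to the saddle point. How far have the bonds changed there?

A: The Wiberg bond orders were computed with GFN2-xTB. The pyridone shows an N2-H2 bond order of 0.19 in the transition structure and an O11-C8 bond order of 1.31. On the other partner stands a C5-O7 bond order of 1.08. The two new bonds carry an O7-H2 bond order of 0.66 and an H10-O11 bond order of 0.33. The bond that H10 leaves has an N10-H10 bond order of 0.54.

B: Now the lengths. What about the bond that H2 leaves on the pyridone?

A: The computation gives N2-H2 measuring 1.04 Å at the reactant end, and the saddle point shows N2-H2 at 1.53 Å at the transition state.

B: And H2 on the receiving side?

A: Here the pair is O7-H2 measuring 0.99 Å at the end of the path and O7-H2 measuring 1.05 Å in the transition state. The guess of 1.15 Å for O7-H2 came out 0.10 Å too long.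

B: How does that bond compare with the other new one?

A: O7-H2 at the saddle, 1.05 Å, is shorter than H10-O11, 1.32 Å. The other new bond comes to H10-O11 measuring 0.99 Å at the path's end.

B: That leaves H10 on N10.

A: The calculation pairs N10-H10 measuring 1.04 Å at the start of the path with N10-H10 of length 1.20 Å at the transition state. The guess of 1.15 Å for N10-H10 came out 0.05 Å too short. The potential imitates ωB97M-V with def2-TZVPD. The energy of the saddle point was lowered by three tenths of a kcal/mol, a shift fitted to DFT on like steps. The electronic energies include no zero-point energy, and a hydrogen moves in this step.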